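The forecaster's first thought was that the asymmetry of this step should come from the azide and that the alkene should bring none. The step as drawn is `FC(F)(F)c1ccc([N:9]=[N+:1]=[N-:2])cc1.N#C/[CH:3]=[CH:4]\C#N>>N#C[C@@H:3]1[N:9](c2ccc(C(F)(F)F)cc2)[N:1]=[N:2][C@@H:4]1C#N`. As drawn, from left to right, this step is a 1,3-dipolar cycloaddition of an azide to an alkene. Partner A is `[N-:2]=[N+:1]=[N:9]c1ccc(C(F)(F)F)cc1`, which bears N1, N2 and N9, and partner B is `N#C/[CH:3]=[CH:4]\C#N`, which bears C3 and C4. In partner A the chain of three nitrogens runs from N9, which carries the aryl ring, through N1, with its formal positive charge, to the terminal atom N2, with its formal negative charge. The aryl ring bears a trifluoromethyl group para to N9. In partner B, C3 and C4 are joined by a double bond, and each carries one cyano group, the two drawn cis. Two bonds form, N9-C3 and N2-C4, and a ring of five atoms closes with both cyano groups on it. N9-N1 drops to a single bond, and C3-C4 drops to a single bond.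

The forecaster reasoned that the two cyano groups should make partner B strongly electron poor. It expected the main orbital interaction to run from the occupied orbital of partner A into the empty orbital of partner B. The forecaster thought that the trifluoromethyl group should weaken that donation somewhat, and it thought that the acceptor strength of partner B should keep the step reasonably easy. It guessed a figure for the barrier from these considerations. N2 was mistakenly thought to be the more nucleophilic end toward such an alkene; in an azide that end is the substituted nitrogen, here N9. The forecaster expected N2-C4 to be the shorter forming bond at the saddle point, and it expected N9-C3 to be the longer one. The aryl group on N9 should add to that difference, in the forecaster's view. It guessed a distance for each bond. The forecaster expected only partial bond formation at the saddle point. It concluded that a ring closure releasing energy should have an early transition state.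

The path has a single stage, and its transition state has a single imaginary frequency of 390i cm-1. Among the distances there, the optimised structure has an N9-C3 distance of 2.06 Å at the transition state. The forecast of 2.35 Å for N9-C3 was 0.29 Å too long. The second forming contact appears in the same structure, with an N2-C4 distance of 2.03 Å. The forecast of 2.15 Å for N2-C4 was 0.12 Å too long, which counts as a hit. The path ends with an N9-C3 distance of 1.47 Å at the product end of the path and an N2-C4 distance of 1.50 Å.

The electronic side of the saddle point comes next. By bond order is meant the Wiberg bond order in the IAO basis, by charge the IAO charge, at B3LYP-D3(BJ)/def2-SVP. For the forming bonds the calculation has N9-C3 with a bond order of 0.39 at the transition state and N2-C4 with a bond order of 0.44. Within the old framework stand N9-N1 with a bond order of 1.37, N2-N1 with a bond order of 2.07 and C3-C4 with a bond order of 1.34. N9-C3 has made 41% of its change in bond order, and N2-C4 has made 45% of its change in bond order. The two forming bonds have made 43% of their change in bond order on average, with a synchronicity of 0.95 at the transition state. The blind forecast that the transition state would be early does not hold: the saddle point is central.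

The energies come last. Energies are given in electronic energy at B3LYP-D3(BJ)/def2-TZVP//B3LYP-D3(BJ)/def2-SVP in the gas phase and a barrier is counted from the separated molecules, unless something else is named. For the overall change the calculation arrives at a -8.6 kcal/mol reaction energy at B3LYP-D3(BJ)/def2-TZVP//B3LYP-D3(BJ)/def2-SVP in the gas phase, in electronic energy, between the separate, relaxed molecules of the two sides. A first figure for the climb is a 14.7 kcal/mol barrier at B3LYP-D3(BJ)/def2-SVP in the gas phase, in electronic energy, above the separated molecules. The 24.8 kcal/mol of electronic energy to distort partner A, the 11.3 kcal/mol of electronic energy to distort partner B and the electronic interaction energy of -21.4 kcal/mol between them add up to the barrier of 14.7 kcal/mol in electronic energy above the separated molecules at B3LYP-D3(BJ)/def2-SVP in the gas phase. The electronic distortion energy of partner A at B3LYP-D3(BJ)/def2-SVP in the gas phase, 24.8 kcal/mol, is larger than that of partner B, 11.3 kcal/mol. The second figure for the climb is an 18.4 kcal/mol barrier at B3LYP-D3(BJ)/def2-TZVP//B3LYP-D3(BJ)/def2-SVP in the gas phase, in electronic energy, above the separated molecules. The blind forecast of 17.5 kcal/mol for the barrier in electronic energy above the separated molecules at B3LYP-D3(BJ)/def2-TZVP//B3LYP-D3(BJ)/def2-SVP in the gas phase was 0.9 kcal/mol too low, which counts as a hit. On the same geometries the more reliable ωB97M-V/def2-TZVP gives this step a barrier of 19.3 kcal/mol and a reaction energy of -19.7 kcal/mol.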